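Let us put the reactant on the board, `O[c:6]1o[nH:7][c:4](=[O:2])[cH:1]1`, and next to it the product, `O[C:6]1([CH:1]=[C:4]=[O:2])O[NH:7]1`. We start by reading what sits where. The reactant is a ring of five atoms. C6 carries a hydroxyl group and is bonded to the ring oxygen and to C1. The ring oxygen is bonded to N7, and N7 bears a hydrogen. N7 is also bonded to C4, which carries the carbonyl oxygen O2. C1 bears one hydrogen and links C4 with C6.

Now the product. N7 still holds its hydrogen and its bond to the ring oxygen, but its carbon partner is another one. N7-C6 forms, and with the ring oxygen this closes a ring of three atoms on C6. N7-C4 breaks, and the five-membered ring opens there. C6 keeps its hydroxyl group and C1. The chain that hangs from C6 is drawn with cumulated double bonds through C1, C4 and O2. The atoms that take part in the shift, N7, C4, C1 and C6, make a ring of four atoms at the transition state.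

That leaves us with questions for the path. How high does the energy go while nitrogen changes its carbon partner? Where on the path does the transition state lie? And where do the two bonds to N7 stand at the points we look at?

We need two conventions: bond orders are Wiberg bond orders in the IAO basis, and barriers are counted from the minimum at the reactant end of the path; unless something else is named they are given in electronic energy, in the gas phase, at B3LYP-D3(BJ)/def2-SVP.

We walk from the reactant end and stop at a point where both distances from N7 can be read side by side. The calculation gives that at 26% of the stretch of the path in which the bonds change the electronic energy at B3LYP-D3(BJ)/def2-SVP in the gas phase is 61.7 kcal/mol above the minimum at the reactant end of the path, with N7-C6 at 1.90 Å (bond order 0.10), N7-C4 at 1.73 Å (0.71).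

Next we ask for the top of the path. On its place, the calculation gives that the transition state lies at 47% of the stretch of the path in which the bonds change, and judged by how far the bond changes have come, the transition state is central. For its height it gives a 76.0 kcal/mol barrier in electronic energy above the minimum at the reactant end of the path at B3LYP-D3(BJ)/def2-SVP in the gas phase. With the second functional on the same geometries it gives a 74.8 kcal/mol barrier in electronic energy above the minimum at the reactant end of the path at ωB97M-V/def2-TZVP//B3LYP-D3(BJ)/def2-SVP in the gas phase.

How do the two bonds to N7 share the path? The calculation says that N7-C4 reaches half of its change at 46% of the stretch of the path in which the bonds change, and that N7-C6 reaches half of its change at 49% of that stretch. As for the shape, the path has a single stage.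

What remains is the product end. There we look at the three-membered ring on C6 and at the distance between N7 and the carbon it has left. The calculation gives that at 98% of the stretch of the path in which the bonds change the electronic energy at B3LYP-D3(BJ)/def2-SVP in the gas phase is 50.8 kcal/mol above the minimum at the reactant end of the path, with N7-C6 at 1.45 Å (bond order 0.90), N7-C4 at 2.29 Å (0.09).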